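Start with the ring of atoms in which the bonds change, and read it off the reaction as drawn: `CC(C)[N:4]=[N+:7]=[N-:2].Fc1cc(F)cc([C:3]#[N:9])c1>>CC(C)[n:4]1[n:7][n:2][n:9][c:3]1-c1cc(F)cc(F)c1`. Which atoms do you pick out? On the left you have the azide chain N4, N7, N2, with N4 carrying the isopropyl group and N2 at the open end. On the right you have the cyano group, C3 and N9, with C3 attached to the difluorophenyl ring. Now look at the product: those five atoms are joined in a ring. At the saddle point, the reacting atoms form a ring of five atoms as well.

As drawn, from left to right, this step is a 1,3-dipolar cycloaddition of an organic azide to a cyano group.

Which bonds have to form? There are two. N4-C3 forms between the substituted end of the chain and the cyano carbon, and N2-N9 forms between the open end of the chain and the cyano nitrogen.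

Where was the saddle point found? It was optimised at B3LYP-D3(BJ)/def2-SVP, as were the minima on both sides, and every other level here is a single point on those geometries. Two questions are now open for you. How high is the barrier of this step, and how much does that number differ from level to level?

Here the level is B3LYP-D3(BJ)/def2-SVP in the gas phase, energies are told in electronic energy and a barrier is measured from the separated molecules, save where something else is named.

So what do you get at the geometries' own level? The calculation gives a barrier of 19.0 kcal/mol in electronic energy above the separated molecules at B3LYP-D3(BJ)/def2-SVP in the gas phase. For the step as a whole it yields a reaction energy that comes to -33.2 kcal/mol in electronic energy between the separate, relaxed molecules of the two sides at B3LYP-D3(BJ)/def2-SVP in the gas phase.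

Now keep the geometries exactly as they are and change only the level. What does M06-2X/6-31G(d) say? The single point there gives a barrier of 22.4 kcal/mol in electronic energy above the separated molecules at M06-2X/6-31G(d)//B3LYP-D3(BJ)/def2-SVP in the gas phase. Beside that barrier stands a reaction energy that comes to -38.3 kcal/mol in electronic energy between the separate, relaxed molecules of the two sides at M06-2X/6-31G(d)//B3LYP-D3(BJ)/def2-SVP in the gas phase. How does that barrier stand against the starting level?

In electronic energy in the gas phase, the change from B3LYP-D3(BJ)/def2-SVP to M06-2X/6-31G(d)//B3LYP-D3(BJ)/def2-SVP raises the barrier, counted from the separated molecules, by 3.4 kcal/mol.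

Then change the basis set and take M06-2X/6-311+G(d,p). What do you read there? This single point comes to a barrier of 24.1 kcal/mol in electronic energy above the separated molecules at M06-2X/6-311+G(d,p)//B3LYP-D3(BJ)/def2-SVP in the gas phase. For the two sides you now have a reaction energy that comes to -33.4 kcal/mol in electronic energy between the separate, relaxed molecules of the two sides at M06-2X/6-311+G(d,p)//B3LYP-D3(BJ)/def2-SVP in the gas phase. One last question for you: what is the shift in the barrier this time?

In electronic energy in the gas phase, the change from B3LYP-D3(BJ)/def2-SVP to M06-2X/6-311+G(d,p)//B3LYP-D3(BJ)/def2-SVP raises the barrier, counted from the separated molecules, by 5.1 kcal/mol.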